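How do these two partners join into one ring, and which new bond comes first? Good question, so let us take it slowly and start with the drawing: `C[C:4](C)=[CH:9][CH:1]=[O:3].c1coc([CH:8]=[CH2:5])c1>>C[C:4]1(C)[CH:9]=[CH:1][O:3][C@@H:8](c2ccco2)[CH2:5]1`. C4 carries two methyl groups and is joined to C9, and C9 is joined to the aldehyde carbon C1, which bears O3. In the other partner, C8 carries the furan ring, while C5 is a plain methylene end of the alkene.

Two bonds form, C4-C5 and O3-C8. The new ring holds six atoms: O3, C1, C9, C4, C5 and C8. As drawn, C9-C1 rises to a double bond, while C4-C9, C1-O3 and C5-C8 each drop to a single bond.

The step drawn here, read from left to right, is a hetero-Diels-Alder reaction of a heterodiene with an alkene.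

From these structures alone, what might one have predicted? The forecaster reasoned that charge would flow from the furan partner into the aldehyde partner. It expected C5 to be the nucleophilic end of the alkene and C4 to be the electrophilic end of the other partner. So C4-C5 should form first, and O3-C8 should close later. The forecaster thought that the furan ring would stabilize the positive charge at C8 until O3 reached it. With the oxygen bond closing late, the transition state should be early. The path should also pass through a single saddle with no intermediate. The furan ring should lower the barrier, and the two methyl groups on C4 should raise it.

Now we turn to the calculation, starting with its conventions. The setting, unless another is named: electronic energy, B3LYP-D3(BJ)/def2-SVP, the gas phase, with a barrier measured from the complex of the two partners. The path computed for this step runs through the endo saddle point. The bond orders are of Wiberg's kind, in the IAO basis and the charges are IAO charges.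

Keep your eye on C4-C5 and O3-C8. The point at 24% of the stretch of the path in which the bonds change has an electronic energy at B3LYP-D3(BJ)/def2-SVP in the gas phase of 22.6 kcal/mol above the complex of the two partners, with 2.20 Å for C4-C5 (bond order 0.25), 2.47 Å for O3-C8 (0.09).

Where does the transition state lie? The transition state is reached at 39% of the stretch of the path in which the bonds change.

And how do the two forming bonds stand there? C4-C5 is further along than O3-C8 at the transition state. The blind forecast that the transition state would be early holds: at the transition state the two forming bonds stand, on average, at 37% of their change in bond order; under 40% counts as early and over 60% as late, so it is early; the per cent of the stretch measures something else, the place on the way.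

How high is the barrier? The calculation gives a 31.7 kcal/mol barrier in electronic energy above the complex of the two partners at ωB97M-V/def2-TZVP//B3LYP-D3(BJ)/def2-SVP in the gas phase. For the path itself, the figure is a 26.4 kcal/mol barrier in electronic energy above the complex of the two partners at B3LYP-D3(BJ)/def2-SVP in the gas phase. The blind forecast of 15.0 kcal/mol for the barrier in electronic energy above the complex of the two partners at B3LYP-D3(BJ)/def2-SVP in the gas phase was 11.4 kcal/mol too low.

Do C4-C5 and O3-C8 change together, or one after the other? C4-C5 reaches half of its change at 37% of the stretch of the path in which the bonds change, and O3-C8 reaches half of its change at 67% of that stretch. The blind forecast that C4-C5 would change before O3-C8 along the path holds: along the path C4-C5 changes before O3-C8.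

Now the profile as a whole. The forecast that the path would run in one stage holds: the path has a single stage.

Let us return once more to C4-C5 and O3-C8. The point at 74% of the stretch of the path in which the bonds change has an electronic energy at B3LYP-D3(BJ)/def2-SVP in the gas phase of 14.3 kcal/mol above the complex of the two partners, with 1.60 Å for C4-C5 (bond order 0.91), 1.97 Å for O3-C8 (0.54).

The path goes on beyond the point at 74% of that stretch: the energy there is still 29.2 kcal/mol above the minimum at the product end of the path. The step as a whole has a -14.9 kcal/mol reaction energy in electronic energy between the minima at the two ends of the path at B3LYP-D3(BJ)/def2-SVP in the gas phase.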